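Notes on one step, for later use. The forecaster saw the structures, the bonds that change, the level, the medium and what was asked. The numbers of the calculation stayed hidden from it. The step as drawn: `c1(ccc([C@H]2c3c(c(NC)nc(N[c:9]4cc(c(-n5cnc(n5)C)[cH:2][cH:4]4)OC)n3)CC2)cc1)F.[CH3:8]>>c1(ncn(C2C(=C[C:9](Nc3nc4c(c(NC)n3)CC[C@H]4c3ccc(cc3)F)[C@H:4]([CH3:8])[CH:2]=2)OC)n1)C`. The drawing shows an addition of a small carbon radical to a ring carbon of a six-membered aromatic ring.

First, the drawing. The substrate has a six-membered ring carrying a bridging nitrogen on C9, a methoxy group and a triazole ring. C4 is a ring carbon with one hydrogen, bonded to C9 and C2. The carbon of the methyl radical is C8, and C4-C8 forms. In the product C4 carries a hydrogen and the methyl group, and C9-C4 and C4-C2 are drawn as single bonds. The drawn product has its unpaired electron on C9.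

Now the forecaster's line of thought. The forecaster reasoned that attack at C4 gives a cyclohexadienyl radical. It reasoned that the spin is shared over C9, C2 and the methoxy-bearing carbon. The forecaster expected the amino nitrogen and the methoxy oxygen to stabilise that spin. It expected polar effects to be weak. Radical stabilisation should lower the barrier slightly relative to plain benzene. Dispersion attraction to this large molecule should trim it a little more. The forecaster judged the step to be only moderately exothermic. It expected an early transition state with the forming bond long. The forecaster concluded with one figure for the barrier above the separated species and one for the C4-C8 distance at the transition state.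

Now the energies. Barriers start from the separated molecules, in gas-phase electronic energy. Both geometries and energies were taken from OrbMol v2, a neural network potential.

The step as a whole comes with a reaction energy that comes to -17.1 kcal/mol between the separated, relaxed molecules of both sides. Next comes a barrier of 6.8 kcal/mol; the blind forecast of 7.0 kcal/mol for the barrier proved 0.2 kcal/mol too high. One starting conformer lies behind the barrier.

On to the geometry, beginning with the two ring bonds at C4. The computation returns C9-C4 at 1.39 Å at the start of the path and a C4-C2 distance of 1.38 Å in the path's first minimum. On the other side of the step, the computed structure shows C9-C4 of length 1.50 Å at the path's product end and a C4-C2 distance of 1.50 Å at the path's end, along with a C4-C8 distance of 1.54 Å in the path's last minimum.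

The saddle point comes last. Its ring bonds show C9-C4 of length 1.42 Å in the transition state and a C4-C2 distance of 1.41 Å in the transition state. For the new bond, the same structure has C4-C8 at 2.18 Å in the transition state, and the guess of 2.27 Å for C4-C8 proved 0.09 Å too long. The potential imitates ωB97M-V/def2-TZVPD. A correction fitted to DFT on steps of this kind raised the energy of the separated reactants by four tenths of a kcal/mol.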